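`C[C:7]1=[C:8](c2ccc(C#N)cc2)[CH2:5]O[CH2:9]1>>C[c:7]1[c:8](-c2ccc(C#N)cc2)[cH:5]o[cH:9]1.[H][H]`

`C[C:7]1=[C:8](Oc2ccccc2)[CH2:5]O[CH2:9]1>>C[c:7]1[c:8](Oc2ccccc2)[cH:5]o[cH:9]1.[H][H]`

The two reactions shown share their class: either one, taken from left to right as drawn, is a loss of dihydrogen from a five-membered ring (a 1,4-elimination across the ring).

One group differs between the two structures: the 4-cyanophenyl member has a 4-cyanophenyl ring on C8, bonded through a ring carbon, and the phenoxy member has a phenoxy group on C8, bonded through its oxygen. The left-hand side of each reaction is one molecule, a five-membered ring of four carbons and one oxygen, with a double bond between C8 and C7 and a methyl group on C7. C5 and C9 are the two ring carbons bonded to the ring oxygen, and each bears two hydrogens. The right-hand side is two molecules: a furan ring and dihydrogen. In both reactions H5-H9 forms, H5-C5 breaks and C9-H9 breaks. Inside the ring, C5-C8 rises to a double bond, C7-C9 rises to a double bond, and C8-C7 drops to a single bond. On both sides the changed group sits on C8, an atom whose ring bonds change, and next to C5, the carbon that bears H5 on the left. C9, the carbon that bears H9 on the left, is two bonds from C8, through C7. In the 4-cyanophenyl group, the cyano group stands on the ring carbon opposite the one bonded to C8.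

Which member has the lower, that is the more negative, reaction energy is said only for differences above 1.0 kcal/mol; the four reaction energies are electronic energies, computed for the gas phase; a reaction energy is, for both members, the difference between the separate, relaxed molecules of the two sides, left-hand side subtracted from right-hand side; the structures of reactants and products were optimised once, at B3LYP-D3(BJ)/def2-SVP, and both levels use them.

The reaction energies at M06-2X/def2-TZVP are 14.8 kcal/mol (the 4-cyanophenyl member) and 16.3 kcal/mol (the phenoxy member); the 4-cyanophenyl member's reaction energy is the lower of the two, by 1.5 kcal/mol.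

The 4-cyanophenyl member's reaction energy at ωB97M-V/def2-TZVP amounts to 15.6 kcal/mol, the phenoxy member's to 17.0 kcal/mol, so that the 4-cyanophenyl member lies 1.4 kcal/mol lower.

On paper, the phenoxy member's reaction forwards and the 4-cyanophenyl member's backwards add up to an exchange, whose energy is the phenoxy member's reaction energy less the 4-cyanophenyl member's.

Between M06-2X/def2-TZVP and ωB97M-V/def2-TZVP the shifts in reaction energy are +0.8 kcal/mol for the 4-cyanophenyl member, +0.7 kcal/mol for the phenoxy member; the difference reads +1.5 kcal/mol at M06-2X/def2-TZVP and +1.4 kcal/mol at ωB97M-V/def2-TZVP and so changes by 0.1 kcal/mol.

The count for this class covers 213 pairs built from 178 reactions: signs aside, the median is 1.3 kcal/mol for a reaction energy's shift and 0.1 kcal/mol for a difference's change, and 0.2 kcal/mol bounds the change in eight pairs out of ten; a lower member can be named at M06-2X/def2-TZVP in 90 pairs: at ωB97M-V/def2-TZVP the same member is lower in 87, the other in none, and the call is too close in 3; that count includes this pair.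

For one more pair from the class, take the difference as it stands at M06-2X/def2-TZVP and use that value at ωB97M-V/def2-TZVP: eight pairs out of ten stay within 0.2 kcal/mol; the lower member stays the lower in 87 of 90 pairs that can be ranked; for a single reaction energy the median shift is 1.3 kcal/mol, two times the difference's 0.1 kcal/mol or more; the accuracy of either level is not what these counts test.

This pair: a change of 0.1 kcal/mol in the difference, within the 0.2 kcal/mol that covers eight pairs in ten; the ranking is the same both times: the 4-cyanophenyl member lies lower at M06-2X/def2-TZVP and at ωB97M-V/def2-TZVP.

How often such an estimate holds was counted on some computed cases of the class; for further cases it may hold less often.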